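What has to be known before any barrier is discussed? The structures come first. In `CC[N:4]=[N+:5]=[N-:6].N#C[C:2](C#N)=[CH2:7]>>CC[N:4]1[N:5]=[N:6][C:2](C#N)(C#N)[CH2:7]1` the azide `CC[N:4]=[N+:5]=[N-:6]` meets the alkene `[CH2:7]=[C:2](C#N)C#N`. N4 carries an ethyl group, C2 carries two cyano groups, and C7 is a methylene end. Two bonds form, N4-C7 and N6-C2. The product `CC[N:4]1[CH2:7][C:2](C#N)(C#N)[N:6]=[N:5]1` holds a ring of five atoms. The second member starts from `COc1cccc([N:4]=[N+:5]=[N-:6])c1`, and the alkene stays the same. Its one change is a 3-methoxyphenyl group in place of the ethyl group. That group sits directly on N4, an atom that forms a new bond to C7.

What should a change on N4 do? The forecaster reasoned that the azide would donate from its filled orbital into the empty orbital of the alkene. It argued that the aryl ring should raise that donor orbital and spread the positive character developing at N4. To the forecaster an ethyl group could offer only weak inductive donation. The forecaster judged that the electronic gain from the aryl group would outweigh a small distortion penalty. It expected the 3-methoxyphenyl member to have the lower barrier, and it guessed a size for the gap.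

What follows is electronic energy at ωB97M-V/def2-TZVP on geometries from B3LYP-D3(BJ)/def2-SVP in the gas phase, with each barrier counted from the separated molecules, wherever nothing else is named. Now the order of the two barriers. The blind forecast that the 3-methoxyphenyl member would have the lower barrier does not hold: the barrier in electronic energy above the separated molecules at ωB97M-V/def2-TZVP//B3LYP-D3(BJ)/def2-SVP in the gas phase for the ethyl member, 12.1 kcal/mol, is lower than that for the 3-methoxyphenyl member, 15.0 kcal/mol. As for the size of the gap, the blind forecast of 2.5 kcal/mol for the gap by which the 3-methoxyphenyl member would lie below the other, both barriers taken in electronic energy above the separated molecules at ωB97M-V/def2-TZVP//B3LYP-D3(BJ)/def2-SVP in the gas phase, came out 5.4 kcal/mol too large. Stated from one member to the other, the barrier in electronic energy above the separated molecules at ωB97M-V/def2-TZVP//B3LYP-D3(BJ)/def2-SVP in the gas phase of the 3-methoxyphenyl member lies 2.9 kcal/mol above that of the ethyl member.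

What must be known next is how far each new bond has come at the transition states. By bond order is meant the Wiberg bond order in the IAO basis, by charge the IAO charge, at B3LYP-D3(BJ)/def2-SVP. Take N4-C7, the bond at the varied atom, beside N6-C2. N4-C7 is further along than N6-C2 at the transition state of the ethyl member. At the transition state of the 3-methoxyphenyl member, N6-C2 is less advanced than N4-C7. How evenly do the two bonds change? The ethyl member shows a synchronicity of 0.64 at the transition state of the ethyl member, and the 3-methoxyphenyl member shows a synchronicity of 0.69 at the transition state of the 3-methoxyphenyl member.

What sits on the varied atom itself? The ethyl member shows N4 with a charge of -0.15 e at the transition state of the ethyl member. The 3-methoxyphenyl member shows N4 with a charge of -0.13 e at the transition state of the 3-methoxyphenyl member. The other reacting atoms and the overall progress remain to be checked. The two members are about the same in the mean share of their change in bond order that the two forming bonds have made, the charge on N6, the charge on C7 and the charge on C2, all at the transition state. And the position of the saddle point on the path? The transition state is early in both members.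

Where does the step end? The reaction energy in electronic energy between the separate, relaxed molecules of the two sides at ωB97M-V/def2-TZVP//B3LYP-D3(BJ)/def2-SVP in the gas phase for the 3-methoxyphenyl member, -21.3 kcal/mol, is higher than that for the ethyl member, -22.7 kcal/mol. One check remains: what does the level used for the geometries give for the two barriers? The barrier in electronic energy above the separated molecules at B3LYP-D3(BJ)/def2-SVP in the gas phase for the ethyl member, 7.4 kcal/mol, is lower than that for the 3-methoxyphenyl member, 10.3 kcal/mol.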